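The forecaster thought first of charge on seeing this reaction: `c1(c(c(OC)cc2C[C@@]3(C)[C@]4(C([C@@H]([C@@H]3C)OC(C[N:3]3CCCC3)=O)=CC(=O)C(=C4OC)OC)c12)OC)OC.N(C([CH2:6][Cl:1])=O)C>>c1(OC)cc2C[C@@]3(C)[C@]4(C(=CC(C(OC)=C4OC)=O)[C@H](OC(=O)C[N+:3]4(CCCC4)[CH2:6]C(=O)NC)[C@@H]3C)c2c(OC)c1OC.[Cl-:1]`. The change drawn is a displacement of halide from an alkyl halide by a tertiary amine. N3 is the pyrrolidine nitrogen of the substrate, and C6 is the methylene of the chloroacetamide, the carbon that carries Cl1. Between the two sides N3-C6 forms and C6-Cl1 breaks.

The forecaster reasoned that two neutral molecules going to a cation and an anion should have substantial charge separation at the saddle point. It reasoned that the step should be intrinsically hard on that account. Some help was expected from the neighbours. The forecaster expected the adjacent amide carbonyl to activate C6 and to help carry the charge. The forecaster reasoned that the amide hydrogen might turn towards the departing chloride if the geometry allowed. The forecaster judged the pyrrolidine nitrogen to be compact and fairly accessible, with its alkyl groups tied back in the ring. On the other side, the forecaster argued that the ester carbonyl near the nitrogen should lower the nucleophilicity of N3. The forecaster assumed an entropic penalty for bringing two separate molecules together at one atmosphere. The forecaster concluded with one free energy barrier from these pluses and minuses. For the geometry, the forecaster expected the carbon-chlorine bond to be stretched beyond its normal length. The forecaster pictured a forming nitrogen-carbon distance somewhat longer than in simple ammonia-type cases, since the activated electrophile and the tertiary amine should meet a little earlier.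

The geometries and energies stem from a neural network potential, OrbMol v2. The scale is gas-phase free energy (298 K and 1 atm, low modes treated after Grimme), from the isolated molecules, except where stated.

Now the height of the climb. The calculation arrives at a barrier that comes to 35.2 kcal/mol. The blind guess of 31.0 kcal/mol for the barrier lies 4.2 kcal/mol under the calculated value. The barrier rests on a single initial conformer.

Next, the bonding at the saddle point. The charges and the Wiberg bond orders are from GFN2-xTB. The optimised structure has N3-C6 with a bond order of 0.38 at the saddle and C6-Cl1 with a bond order of 0.47.

On to the distances, with the bond to chlorine as the next thing to look at. The reactant side comes with C6-Cl1 of length 1.79 Å at the reactant end. The saddle point has C6-Cl1 measuring 2.35 Å in the transition structure. The guess of 2.40 Å for C6-Cl1 is 0.05 Å longer than the calculated value.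

Last, the bond to nitrogen. The product side comes with an N3-C6 separation of 1.50 Å in the path's last minimum. The saddle point has N3-C6 of length 2.01 Å at the transition state. The forecast of 2.00 Å for N3-C6 is 0.01 Å shorter than the calculated value. The potential was fitted to ωB97M-V in def2-TZVPD.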